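The ring of atoms in which the bonds change can be traced in the reaction as drawn, `C/[CH:3]=[CH:6]/[CH:2]=[CH:5]/C.CC[C:8](C)=[S:4]>>CC[C@:8]1(C)[C@@H:3](C)[CH:6]=[CH:2][C@@H:5](C)[S:4]1`. Starting at C3, it runs through C6, C2 and C5 of the diene, crosses to S4, passes to C8 and closes back on C3. At the saddle point these reacting atoms form a ring of six atoms, and its shape is exo, with the ethyl group on C8 as the reference group.

Which bonds have to change along the way? As drawn, from left to right, this step is a hetero-Diels-Alder reaction of a diene with a thiocarbonyl compound. Two bonds form, C3-C8 and C5-S4. C3 and C5 are the two ends of the diene, and each carries a methyl group. C8 carries a methyl group and the ethyl group. C8-S4 drops to a single bond. C3-C6 drops to a single bond, and so does C2-C5. C6-C2 rises to a double bond.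

On which structures do the energies rest? The saddle point and the minima on both sides were optimised at B3LYP-D3(BJ)/def2-SVP, the geometry's own level. B3LYP-D3(BJ)/def2-TZVP and PBE0-D3(BJ)/def2-SVP enter as single points on those geometries. For the energies, what follows is electronic energy at B3LYP-D3(BJ)/def2-SVP in the gas phase, with each barrier counted from the separated molecules, wherever nothing else is named.

How high is the barrier to closing this ring, and how far does that number differ from level to level? Begin with the shifts. What does B3LYP-D3(BJ)/def2-TZVP do to the barrier on these structures? Set against B3LYP-D3(BJ)/def2-SVP, B3LYP-D3(BJ)/def2-TZVP//B3LYP-D3(BJ)/def2-SVP raises the barrier, counted from the separated molecules, by 3.6 kcal/mol; both barriers are in electronic energy in the gas phase.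

And what does PBE0-D3(BJ)/def2-SVP do on the same structures? Set against B3LYP-D3(BJ)/def2-SVP, PBE0-D3(BJ)/def2-SVP//B3LYP-D3(BJ)/def2-SVP lowers the barrier, counted from the separated molecules, by 1.6 kcal/mol; both barriers are in electronic energy in the gas phase.

What, then, are the barriers themselves? Keeping the structures of the saddle point and of the minima on both sides as B3LYP-D3(BJ)/def2-SVP gave them, the barrier in electronic energy above the separated molecules in the gas phase is 7.5 kcal/mol at B3LYP-D3(BJ)/def2-SVP, 11.1 kcal/mol at B3LYP-D3(BJ)/def2-TZVP and 5.9 kcal/mol at PBE0-D3(BJ)/def2-SVP.

What separates the two sides of the step, the molecules `C/[CH:3]=[CH:6]/[CH:2]=[CH:5]/C` and `CC[C:8](C)=[S:4]` on one side and the product `CC[C@@:8]1(C)[S:4][C@H:5](C)[CH:2]=[CH:6][C@@H:3]1C` on the other? The product is a six-membered ring that holds S4 and one carbon-carbon double bond, C6-C2. At the geometry's own level, the calculation arrives at a reaction energy that comes to -33.0 kcal/mol between the separate, relaxed molecules of the two sides, in electronic energy at B3LYP-D3(BJ)/def2-SVP in the gas phase. The first of the two single points gives a reaction energy that comes to -26.8 kcal/mol between the separate, relaxed molecules of the two sides, in electronic energy at B3LYP-D3(BJ)/def2-TZVP//B3LYP-D3(BJ)/def2-SVP in the gas phase. The second gives a reaction energy that comes to -42.0 kcal/mol between the separate, relaxed molecules of the two sides, in electronic energy at PBE0-D3(BJ)/def2-SVP//B3LYP-D3(BJ)/def2-SVP in the gas phase. Outside that comparison, ωB97M-V/def2-TZVP, which benchmarks usually find more accurate, gives this step a barrier of 13.9 kcal/mol and a reaction energy of -36.4 kcal/mol on the same geometries.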